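Which bonds change when this carbene meets the ring alkene, and what sits at the reacting atoms?

Let us start from the drawing: `F[C:9]F.CO[C:1]1=[CH:3]CCC1=O>>CO[C@@:1]12C(=O)CC[C@@H:3]1[C:9]2(F)F`.

The step drawn here, read from left to right, is an addition of a singlet carbene to an alkene (cyclopropanation).

On the left stand two molecules. One is the carbene: C9 is a neutral carbon drawn with two bonds, and each of them goes to a fluorine atom. The other is a five-membered carbon ring that holds a ketone and the double bond between C1 and C3. A methoxy group sits on C1, and the ketone's carbonyl carbon is the ring atom next to it. C3 carries one hydrogen, and the ring atom next to it on the far side is a methylene group.

On the right stands one molecule with two rings. Two bonds are new, C9-C1 and C9-C3, and both start from the carbene carbon. They close a three-membered ring of C1, C3 and C9, which shares the bond between C1 and C3 with the five-membered ring. C1-C3 drops to a single bond. The drawing shows no bond that breaks. C1 and C3 are each drawn with a defined configuration on the product side, and C9 now has four single bonds.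

Geometries, harmonic frequencies and energies are all computed at B3LYP-D3(BJ)/def2-SVP in the gas phase; both reaction energies are taken between the separate, relaxed molecules of the two sides, the reactant side's energy being taken off the product side's; the class is one in which two molecules become one; 298.15 K, every species an ideal gas at 1 atm.

For this step the calculation gives a reaction energy of -45.7 kcal/mol in electronic energy and of -29.3 kcal/mol in free energy: its correction is +16.4 kcal/mol.

The entropy term alone comes to +13.7 kcal/mol: the product is one molecule where two moved and turned freely, and that motion is now vibration; the rest of the correction, +2.7 kcal/mol, is zero-point energy and thermal enthalpy.

Whatever the class, over 22,021 computed steps in which two molecules become one, the largest with 28 non-hydrogen atoms, the middle one of the corrections is +18.1 kcal/mol; four in five stay between +16.1 kcal/mol and +19.7 kcal/mol; a step of an unknown class can go by this: add 18.1 kcal/mol to its electronic reaction energy, give or take 2.0 kcal/mol. That margin comes from the classes counted, most of them cycloadditions, and does not hold for every class: many steps that join two molecules add only about 15 kcal/mol.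

Narrowed to this class (134 counted steps) the median correction is +16.7 kcal/mol and four in five fall between +16.1 kcal/mol and +17.2 kcal/mol; this step's own correction lies inside that range.

Knowing the class sharpens the estimate: add 16.7 kcal/mol to the electronic reaction energy of a further step to reach the one in free energy, margin 0.6 kcal/mol, as far as that range reaches from the median; neither margin says how accurate a reaction energy is at this level: each measures the spread of the correction.

For this step the coarser estimate is -27.6 kcal/mol, the computed value -29.3 kcal/mol: 1.7 kcal/mol away, inside the coarser rule's margin of 2.0 kcal/mol.

Worked with the class's median, -45.7 kcal/mol plus 16.7 kcal/mol comes to -29.0 kcal/mol, 0.3 kcal/mol from the computed -29.3 kcal/mol, inside the class's margin of 0.6 kcal/mol; of the two the class's rule lands nearer.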